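In `O=[C:3]1[CH:8]=[C:6](Oc2ccccc2)[CH2:7]1>>O=[C:3]=[CH:8][C:6](Oc1ccccc1)=[CH2:7]`, C3-C7 has to break, and no new bond has to form between atoms that stand apart.

As drawn, from left to right, this step is an electrocyclic ring opening of a cyclobutenone to a vinylketene.

What is the molecule on the left? The reactant `O=[C:3]1[CH:8]=[C:6](Oc2ccccc2)[CH2:7]1` holds a four-membered ring of carbon atoms and, apart from it, a phenyl ring. C3 is the carbonyl carbon, bonded to C8 and C7. C8 carries one hydrogen and is joined to C6 by a double bond. C6 carries the phenoxy group through its oxygen and is also bonded to C7, a methylene carbon.

What is the molecule on the right? The product `C=C(C=C=O)Oc1ccccc1` has the phenyl ring as its one ring, and the four carbons of the former small ring make up an open chain.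

What becomes of the bonds along that chain? C3-C8 rises to a double bond. C3 then has two double bonds, one to oxygen and one to C8. C8-C6 drops to a single bond. C6-C7 rises to a double bond, and C7 is a methylene end. C3 and C7 stand at the two ends of the chain.

By reaction energy is meant the difference between the reactant and the product, each at its lowest located minimum; the comparison is of electronic energies in the gas phase; the geometries come from B3LYP-D3(BJ)/def2-SVP and stay the same at both levels.

From M06-2X/def2-TZVP to ωB97M-V/def2-TZVP this step's reaction energy goes from -0.3 kcal/mol to 1.3 kcal/mol; that is a shift of +1.6 kcal/mol; the reaction energy's sign turns between the two levels.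

Within the class, over 919 counted steps, the median shift is +2.5 kcal/mol and eight of ten fall between +2.0 kcal/mol and +3.1 kcal/mol; among those counted, this step lies under that span.

With a further step of this class in hand, add 2.5 kcal/mol to its reaction energy at M06-2X/def2-TZVP to estimate the one at ωB97M-V/def2-TZVP; the margin is 0.6 kcal/mol, that span's farthest reach from its median; the margin tells how well the one level can stand in for the other in this class, not how accurate either is.

This step by the rule: -0.3 kcal/mol plus 2.5 kcal/mol comes to 2.2 kcal/mol, against 1.3 kcal/mol at ωB97M-V/def2-TZVP, 0.9 kcal/mol away, outside the margin.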